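On seeing `[CH:2]#[N+:4][S-:7].C[C:8](C)=[CH:3]c1ccccc1Cl>>C[C:8]1(C)[CH:2]=[N:4][S:7][C@@H:3]1c1ccccc1Cl`, the forecaster reasoned that dipole carbon C2 should attach to the alkene carbon best able to release electrons. The step drawn here, read from left to right, is a 1,3-dipolar cycloaddition of a nitrile sulfide to an alkene. Partner A is `[CH:2]#[N+:4][S-:7]`, which bears C2, N4 and S7, and partner B is `C[C:8](C)=[CH:3]c1ccccc1Cl`, which bears C3 and C8. In partner A, C2 carries one hydrogen and is triple-bonded to N4; N4 bears the formal positive charge and S7 the formal negative charge. Partner B carries two methyl groups on C8 and an ortho-chlorophenyl ring on C3. Two bonds form, C2-C8 and S7-C3, and C8-C3 drops to a single bond. The drawn product contains a five-membered ring. In it, C2 is double-bonded to N4 and S7 links N4 to C3.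

Which alkene carbon should take C2, and how long should the two forming bonds be at the transition state? The forecaster reasoned that attack at C8 would park the developing positive character on C3. It expected the aryl ring to delocalize that charge. The forecaster concluded that C2-C8 would be the more advanced bond and that S7-C3 would trail it. It also reasoned that sulfur's large radius would keep a forming sulfur-carbon bond longer than a forming carbon-carbon bond at a comparable stage. A clear gap between the two distances should therefore appear.

How high should the climb be? The forecaster reasoned that a reactive dipole with a small distortion cost would keep the barrier down. The substituents on the alkene should add to the cost, with C8 becoming quaternary. The forecaster concluded with a firm figure for the barrier above the complex of the two partners. It reasoned that a strongly exothermic step would pull the transition state toward the reactant side. It expected an early transition state, with both forming bonds still long and both partners only slightly bent.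

What does the saddle point look like? The calculation locates it with a single imaginary frequency of 359i cm-1. Along the path the bonds change in one stage.

Start with the carbon-carbon bond. The optimised structure has a C2-C8 distance of 2.19 Å at the transition state. The forecast of 2.25 Å for C2-C8 came out 0.06 Å too long, which counts as a hit.

At the sulfur end the same structure has an S7-C3 distance of 2.95 Å. The forecast of 2.55 Å for S7-C3 came out 0.40 Å too short. The finished ring has a C2-C8 distance of 1.52 Å at the product end of the path and an S7-C3 distance of 1.86 Å.

How far have the bonds come at the saddle point? Charges are IAO charges and bond orders are Wiberg bond orders in the IAO basis, at B3LYP-D3(BJ)/def2-SVP. The two new bonds stand as C2-C8 with a bond order of 0.29 at the transition state and S7-C3 with a bond order of 0.20. Of the bonds already present in the partners, the computed structure has C2-N4 with a bond order of 2.21 and C8-C3 with a bond order of 1.53. C2-C8 has made 30% of its change in bond order, and S7-C3 has made 21% of its change in bond order. The two forming bonds have made 25% of their change in bond order on average, and the structure carries a synchronicity of 0.82 at the transition state. The blind forecast that the transition state would be early holds: this is an early transition state.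

What do the frontier orbitals of the two molecules look like? For the dipole the calculation has the HOMO of partner A at -6.3 eV at B3LYP-D3(BJ)/def2-SVP and the LUMO of partner A at -0.7 eV at B3LYP-D3(BJ)/def2-SVP. The alkene has the HOMO of partner B at -6.2 eV at B3LYP-D3(BJ)/def2-SVP and the LUMO of partner B at -0.9 eV at B3LYP-D3(BJ)/def2-SVP. The gap from the HOMO of partner A to the LUMO of partner B at B3LYP-D3(BJ)/def2-SVP, 5.3 eV, and the gap from the HOMO of partner B to the LUMO of partner A at B3LYP-D3(BJ)/def2-SVP, 5.5 eV, are about the same.

What remains is the energy of the step. What follows is electronic energy at ωB97M-V/def2-TZVP on geometries from B3LYP-D3(BJ)/def2-SVP in the gas phase wherever nothing else is named, with each barrier counted from the complex of the two partners. Between the two ends lies a -45.9 kcal/mol reaction energy in electronic energy between the minima at the two ends of the path at ωB97M-V/def2-TZVP//B3LYP-D3(BJ)/def2-SVP in the gas phase. A surrounding medium enters as well: going from the gas phase to the SMD (solvation model based on density) continuum model of toluene at B3LYP-D3(BJ)/def2-SVP, in electronic energy, raises the barrier, counted from the separated molecules, by 2.0 kcal/mol. For the polar medium, going from the gas phase to the SMD (solvation model based on density) continuum model of acetonitrile at B3LYP-D3(BJ)/def2-SVP, in electronic energy, raises the barrier, counted from the separated molecules, by 2.4 kcal/mol.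

Now the height of the climb from the complex. Keeping the structures of the saddle point and of the minima on both sides as B3LYP-D3(BJ)/def2-SVP gave them, the barrier in electronic energy above the complex of the two partners in the gas phase is 13.1 kcal/mol at B3LYP-D3(BJ)/def2-SVP, 13.0 kcal/mol at B3LYP-D3(BJ)/6-31G(d), 17.8 kcal/mol at M06-2X/6-311+G(d,p), 18.2 kcal/mol at ωB97X-D/6-311+G(d,p) and 17.8 kcal/mol at ωB97M-V/def2-TZVP. The blind forecast of 15.0 kcal/mol for the barrier in electronic energy above the complex of the two partners at ωB97M-V/def2-TZVP//B3LYP-D3(BJ)/def2-SVP in the gas phase came out 2.8 kcal/mol too low.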